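The forecaster could see the structures at both ends and the bonds that change, and it could see no number of the calculation. The step as drawn is `c1cncc([C:2](/[CH:7]=[CH:3]/COC[CH:6]=[CH2:4])=[CH2:1])c1>>c1cncc([C:2]2=[CH:7][C@@H:3]3COC[C@H:6]3[CH2:4][CH2:1]2)c1`.

As drawn, from left to right, this step is an intramolecular Diels-Alder reaction.

The pyridine ring stands on C2, which carries the methylene end C1 and is joined to C7, and C7 is double-bonded to C3. From C3 a chain of a methylene, an oxygen and a second methylene runs to C6, which is double-bonded to the terminal C4. Two bonds form, C3-C6 and C1-C4. The product as drawn has a six-membered ring fused to a five-membered ring that holds the oxygen. The path in question has a trans transition state.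

What might someone reason from this alone? The forecaster judged the terminal double bond unactivated and the diene only mildly activated, so the barrier should be that of a thermally demanding step. It reasoned that the tether should help a little and that the trans fusion should cost more. The barrier should then stand noticeably above the lowest one open to this system. The forecaster expected the two forming bonds to be unequal. It reasoned that the pyridyl group on C2 should stabilise developing allylic character if C1-C4 formed first. The forecaster argued that the short tether should hold C3-C6 back. C1-C4 should then be the shorter forming bond and C3-C6 the longer one. The forecaster concluded that the transition state should be central.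

What has to be known first is how any height is counted: barriers are counted from the reactant at its lowest located minimum; unless something else is named they are given in electronic energy, in the gas phase, at M06-2X/def2-TZVP//B3LYP-D3(BJ)/def2-SVP. Does the surrounding medium matter for the climb? Going from the gas phase to a conductor-like polarizable continuum model of acetonitrile at B3LYP-D3(BJ)/def2-SVP, in electronic energy, moves the barrier, counted from the reactant at its lowest located minimum, by 0.7 kcal/mol, which counts as about the same. Going from the gas phase to the SMD (solvation model based on density) continuum model of acetonitrile at B3LYP-D3(BJ)/def2-SVP, in electronic energy, lowers the barrier, counted from the reactant at its lowest located minimum, by 1.2 kcal/mol. And how much depends on the method? On the geometries optimised at B3LYP-D3(BJ)/def2-SVP, the saddle point's and those of the minima on both sides, the barrier in electronic energy above the reactant at its lowest located minimum in the gas phase comes to 21.1 kcal/mol at B3LYP-D3(BJ)/def2-SVP, 23.6 kcal/mol at B3LYP-D3(BJ)/def2-TZVP, 25.4 kcal/mol at M06-2X/6-311+G(d,p), 27.5 kcal/mol at ωB97X-D/def2-TZVP and 25.8 kcal/mol at M06-2X/def2-TZVP. The blind forecast of 28.0 kcal/mol for the barrier in electronic energy above the reactant at its lowest located minimum at M06-2X/def2-TZVP//B3LYP-D3(BJ)/def2-SVP in the gas phase came out 2.2 kcal/mol too high. What separates the two ends of the step? The calculation puts there a -34.4 kcal/mol reaction energy in electronic energy between the separate, relaxed molecules of the two sides at M06-2X/def2-TZVP//B3LYP-D3(BJ)/def2-SVP in the gas phase.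

Next, the geometry of the saddle point, one new bond at a time. The optimised structure has a C3-C6 distance of 2.23 Å at the transition state. The forecast of 2.35 Å for C3-C6 came out 0.12 Å too long, which counts as a hit. The second new bond comes in with a C1-C4 distance of 2.30 Å. The forecast of 2.15 Å for C1-C4 came out 0.15 Å too short, which counts as a hit. Can the two be told apart? C1-C4 at the transition state, 2.30 Å, is longer than C3-C6, 2.23 Å. The forecast that C1-C4 would be the shorter forming bond does not hold. The finished bonds show a C3-C6 distance of 1.53 Å at the product end of the path and a C1-C4 distance of 1.54 Å.

Next comes a measure of bonding: the bond orders are of Wiberg's kind, in the IAO basis and the charges are IAO charges, at B3LYP-D3(BJ)/def2-SVP. The bond order of C3-C6 at the transition state, 0.31, and that of C1-C4, 0.36, are about the same. Within the old diene the saddle point carries a bond order of 1.30 for C7-C2 at the transition state, a bond order of 1.52 for C3-C7 and a bond order of 1.48 for C2-C1. The old double bond of the other end of the chain stands at a bond order of 1.54 for C6-C4.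

Has charge moved at the atoms of the new bonds? The calculation has C1 with a charge of -0.30 e at the reactant end of the path and C1 with a charge of -0.26 e at the transition state. At the other end of that bond stand C4 with a charge of -0.29 e at the reactant end of the path and C4 with a charge of -0.29 e at the transition state.

What remains is the course of the path. The path has a single stage. Along the path C1-C4 and C3-C6 change together. C1-C4 and C3-C6 are about equally far along at the transition state. Measured on each new bond, C3-C6 stands at 32% of its change in bond order at the transition state, and C1-C4 stands at 35% of its change in bond order. On average the two forming bonds stand at 34% of their change in bond order. The blind forecast that the transition state would be central does not hold: the saddle point is early.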